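Start from `C[C@:4]1(C2CCC2)[CH2:2][O:6][C:9]1=O>>C[C:4](C1CCC1)=[C:9]=O.[CH2:2]=[O:6]`. On the way across, C4-C2 breaks and O6-C9 breaks, while C4-C9 rises to a double bond and C2-O6 rises to a double bond.

As drawn, from left to right, this step is a [2+2] cycloreversion of a beta-lactone to a ketene and a carbonyl compound.

The left side is one molecule, `C[C@:4]1(C2CCC2)[CH2:2][O:6][C:9]1=O`, a cyclic ester whose ring has four atoms: three carbons and one oxygen. The right side is two molecules: the ketene `C[C:4](=[C:9]=O)C1CCC1` and formaldehyde `[CH2:2]=[O:6]`. By label, C4 is the quaternary ring carbon, C2 the ring methylene, O6 the ring oxygen and C9 the carbonyl carbon of the ester. C4-C2 and O6-C9 share no atom, and they lie on opposite sides of the ring. C4 bears a methyl group and a cyclobutyl group, and it is a stereocentre as drawn. That stereocentre is gone on the product side, where C4 is the substituted end of the ketene and C9 its central carbon. The ester's carbonyl oxygen becomes the oxygen of the ketene. O6, the ester's ring oxygen, becomes the oxygen of formaldehyde, and C2 becomes its carbon, with both hydrogens of the methylene on it.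

Each reaction energy is the difference between the separate, relaxed molecules of the two sides: what the product side has, less what the reactant side has; in this class one molecule becomes two; everything here is at B3LYP-D3(BJ)/def2-SVP in the gas phase, the geometries and harmonic frequencies too; free energies are for ideal gases at 298.15 K, each species at 1 atm. For this step the calculation gives a reaction energy of 40.0 kcal/mol in electronic energy and of 22.1 kcal/mol in free energy: its correction is -17.9 kcal/mol. The entropy term alone comes to -14.1 kcal/mol: two molecules move and turn freely where one did, and what was vibration is now free motion; beside the entropy term stands -3.8 kcal/mol of zero-point energy and thermal enthalpy. Leaving the class aside and counting all 8,144 computed steps in which one molecule becomes two, none larger than 24 non-hydrogen atoms, the middle one of the corrections is -15.1 kcal/mol; four in five stay between -17.1 kcal/mol and -13.3 kcal/mol; for a similar step of a class not counted here: take 15.1 kcal/mol off its electronic reaction energy; margin 2.0 kcal/mol. The margin is too narrow for some kinds of splitting, though, which take off about 18 kcal/mol. Within the class, over 167 counted steps, the correction has its median at -17.5 kcal/mol; -18.4 kcal/mol to -16.9 kcal/mol holds four of five; this step's own correction lies inside that range. For a further step of the class: take 17.5 kcal/mol off its electronic reaction energy to obtain the one in free energy; margin 0.9 kcal/mol, that range's farthest reach from its median; the two margins come from how far the corrections scatter; the error of the level itself is in neither. The coarser rule, worked on this step, gives 24.9 kcal/mol where the calculation has 22.1 kcal/mol: 2.8 kcal/mol apart, outside the coarser rule's margin of 2.0 kcal/mol. By the class's median, 40.0 kcal/mol less 17.5 kcal/mol, the estimate for this step is 22.5 kcal/mol: a gap of 0.4 kcal/mol to the computed 22.1 kcal/mol, inside the class's margin of 0.9 kcal/mol; on this step the class's rule is the closer of the two.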